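Look at what sits on the reacting atoms in `[CH:8]#[N+:7][CH2-:6].CS[C:1](C)=[CH2:5]>>CS[C@@:1]1(C)[CH2:6][N:7]=[CH:8][CH2:5]1`. On the alkene partner, `[CH2:5]=[C:1](C)SC`, C1 carries a methyl group and a methylthio group, with the sulfur bonded straight to C1. C5, at the other end of the double bond, is a methylene end with two hydrogens and no substituent. The other partner, `[CH:8]#[N+:7][CH2-:6]`, is a chain of three heavy atoms and nothing else. C8 has one hydrogen and a triple bond to N7, and N7 has a single bond to C6, a methylene carbon. As drawn, N7 bears a formal plus charge and C6 a formal minus charge, so the molecule is neutral overall. The chain has no substituent anywhere: C6 and C8 carry hydrogen and no other group.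

Now pair up the ends. The chain offers two end carbons, C6 and C8, and the alkene offers two carbons, C1 and C5. The product, `CS[C@:1]1(C)[CH2:5][CH:8]=[N:7][CH2:6]1`, tells us which way round they join. C6-C1 forms, tying the methylene carbon of the chain to the carbon with the methyl and methylthio groups. C8-C5 forms in the same step, tying the carbon with one hydrogen to the methylene end of the alkene. C5-C1 drops to a single bond. The ring in the product has five atoms, in the order C1, C6, N7, C8, C5, and it contains one double bond, between the ring nitrogen and C8. C1 is now a ring carbon with four different groups on it: the methyl group, the methylthio group, C6 and C5.

How high is the barrier for joining these two partners?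

No structure was relaxed in a solvent: each number there rests on single points at the gas-phase geometries and is set against the gas phase; energies are electronic, at B3LYP-D3(BJ)/def2-SVP, the barrier counted from the complex of the two partners; 0.5 kcal/mol or less counts as about the same. The calculation finds a barrier of 10.7 kcal/mol in the gas phase. With the conductor-like model, acetonitrile raises the barrier by 1.1 kcal/mol; toluene raises it by 0.6 kcal/mol. With SMD, acetonitrile raises the barrier by 1.4 kcal/mol; toluene raises it by 0.5 kcal/mol: the second counts as about the same as in the gas phase. For each solvent the two continuum models, the conductor-like one and SMD, give barriers within 0.5 kcal/mol of each other. Charges are IAO charges. The labelled atoms are C1 and C5 of the alkene and C6, N7 and C8 of the chain; at them C8-C5 and C6-C1 form, and C5-C1 drops to a single bond. At the transition state the labelled atoms bear 0.15 e less charge, signs aside, than at the reactant end of the path. Take 100 steps computed alike whose labelled atoms bear over 0.10 e less charge, signs aside, at the transition state: acetonitrile in the conductor-like model lowers the barrier in 31 of them, leaves it about the same in 36 and raises it in 33; this step is among the 33 with the higher barrier; in SMD acetonitrile raises this step's barrier.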